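A: Start from the reactant, `C=[CH:6]/[CH:1]=[CH:7]\N[N:3]=[CH2:5]`. C6 carries H6 and a terminal methylene group, and it is joined to C1. C1 is doubly bonded to C7, and C7 bears the amine nitrogen. That nitrogen is bonded to N3, and N3 holds the methylene carbon C5 by a double bond.

B: And the product, `C=[C:6]=[CH:1][CH:7]1N[N:3]1[CH3:5]`?

A: The former H6 now sits on C5, which has become a methyl group on N3. C6-H6 breaks and C5-H6 forms. N3-C7 forms, so a three-membered ring closes from C7, the amine nitrogen and N3.

B: What happens to the carbon chain?

A: C6-C1 rises to a double bond, which leaves C6 with two double bonds. C7-C1 drops to a single bond. C5-N3 drops to a single bond as well.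

B: How do the reacting atoms lie at the saddle point?

A: There they form a ring of six atoms: C6, H6, C5, N3, C7 and C1.

B: Where do the geometries come from?

A: The saddle point and the minima on both sides were optimised at B3LYP-D3(BJ)/def2-SVP. Every other level is a single point on those geometries.

B: Then two things are open. How much does the barrier move when the level changes? How high is it at each level?

A: The convention comes before any energy: barriers are counted from the minimum at the reactant end of the path; unless something else is named they are given in electronic energy, in the gas phase, at B3LYP-D3(BJ)/def2-SVP.

B: Begin with the shifts, and take the level without the dispersion term as the opener.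

A: The calculation gives a plain reply: set against B3LYP-D3(BJ)/def2-SVP, B3LYP/def2-SVP//B3LYP-D3(BJ)/def2-SVP moves the barrier, counted from the minimum at the reactant end of the path, by 0.2 kcal/mol, which counts as about the same, both in electronic energy in the gas phase.

B: Next the two levels with the triple-zeta basis set.

A: For one of them, set against B3LYP-D3(BJ)/def2-SVP, M06-2X/def2-TZVP//B3LYP-D3(BJ)/def2-SVP lowers the barrier, counted from the minimum at the reactant end of the path, by 1.4 kcal/mol, both in electronic energy in the gas phase. For the other, set against B3LYP-D3(BJ)/def2-SVP, ωB97M-V/def2-TZVP//B3LYP-D3(BJ)/def2-SVP lowers the barrier, counted from the minimum at the reactant end of the path, by 1.6 kcal/mol, both in electronic energy in the gas phase.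

B: Now the barriers themselves, in the same order of levels.

A: According to the calculation, the barrier in electronic energy above the minimum at the reactant end of the path in the gas phase, always with the saddle point and the minima on both sides as optimised at B3LYP-D3(BJ)/def2-SVP, comes to 61.5 kcal/mol at B3LYP-D3(BJ)/def2-SVP, 61.2 kcal/mol at B3LYP/def2-SVP, 60.1 kcal/mol at M06-2X/def2-TZVP and 59.8 kcal/mol at ωB97M-V/def2-TZVP.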